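`C=[C:5]1[C-:7](O)[C@@H:2](C)[N@@H+:9]1N`

A hydroxyl group stands on C7, a methyl group on C2 and an amino group on N9 in the reaction `C=[C:5]1[C-:7](O)[C@@H:2](C)[N@@H+:9]1N>>C=[C:5](/[C:7](O)=[CH:2]\C)[NH:9]N`. A carbon-nitrogen bond breaks and a carbon-carbon single bond becomes a double bond: this pattern the step shares with the other members of its class, steps that start from one molecule, all from a public data set, all recomputed alike. In the steps of one class the same bonds change and the same ones share an atom; the members have at most 10 non-hydrogen atoms. The reactant is a neutral molecule with two formal charges, built on a four-membered ring that runs C5, C7, C2, N9 and back to C5. C5 is the ring carbon that carries an exocyclic methylene group through a double bond. C7 lies next to it and bears the hydroxyl group and the formal negative charge. C2 carries one hydrogen and the methyl group and is a stereocentre as drawn. N9, bonded to both C5 and C2, bears the formal positive charge, one hydrogen and the amino group, and is a stereocentre as well. The bond N9-C2 breaks, which opens the ring, and C7-C2 rises to a double bond. The product is an open chain with both formal charges gone. In it, C7 is a doubly bonded carbon holding the hydroxyl group, C2 is a doubly bonded carbon holding one hydrogen and the methyl group, and N9 is a neutral nitrogen with one hydrogen, the amino group and C5 as its neighbours. Gas phase, electronic energies, barriers from the minimum at the reactant end of the path; the geometries come from B3LYP-D3(BJ)/def2-SVP. 11.5 kcal/mol at B3LYP/def2-SVP, 11.6 kcal/mol at B3LYP-D3(BJ)/def2-SVP: this step's barrier moves by +0.1 kcal/mol between the two. For that change the class's median is +0.2 kcal/mol over 87 steps computed alike; eight of ten lie between -0.1 kcal/mol and +0.5 kcal/mol; this step lies inside that span. In the median the class hardly moves, by +0.2 kcal/mol: what matters is the allowance; what carries over to a next step computed alike is the barrier at B3LYP/def2-SVP plus the class's median, with an allowance of 0.3 kcal/mol, as an estimate of the barrier at B3LYP-D3(BJ)/def2-SVP: of the steps counted, eight of ten or more bear that out. If nothing is added, this step's barrier at B3LYP/def2-SVP is 0.1 kcal/mol off the one at B3LYP-D3(BJ)/def2-SVP; the class's median added gives a sum of 11.7 kcal/mol, 0.1 kcal/mol away: within the allowance. This step belongs to the 87 steps counted.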